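I start with what is drawn. The dipole is `Cl[C:9]#[N+:5][O-:8]`. A chlorine sits on C9. C9 is bonded to N5, and N5 is bonded to O8. The other molecule is `CC[C:7](C)=[CH2:2]`. I look at its double bond, which joins C7 and C2. C7 carries a methyl group and an ethyl group. C2 is a bare methylene end, with two hydrogens and nothing else. So the alkene has two different ends, and the dipole has two different ends as well.

Now the fork. The ends of the dipole must land on the ends of the alkene, and I see two ways to pair them. In one pairing, C9-C2 forms and O8-C7 forms: `Cl[C:9]#[N+:5][O-:8].CC[C:7](C)=[CH2:2]>>CC[C@:7]1(C)[O:8][N:5]=[C:9](Cl)[CH2:2]1`. I name it the substituted carbon at oxygen path. Its product is `CC[C@@:7]1(C)[CH2:2][C:9](Cl)=[N:5][O:8]1`, with C7 bonded to the ring oxygen. In the other pairing, C9-C7 forms and O8-C2 forms: `Cl[C:9]#[N+:5][O-:8].CC[C:7](C)=[CH2:2]>>CC[C@:7]1(C)[C:9](Cl)=[N:5][O:8][CH2:2]1`. I name that one the substituted carbon at carbon path. Its product is `CC[C@@:7]1(C)[CH2:2][O:8][N:5]=[C:9]1Cl`, with C7 bonded to C9, the ring carbon that holds the chlorine. Each product holds a ring of five atoms: C7, C2, C9, N5 and O8. In both products the old double bond between C2 and C7 drops to a single bond. In both, the triple bond between C9 and N5 drops to a double bond. The reacting atoms form a ring of five atoms in each transition state.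

What would one expect from the structures alone? The forecaster reasoned that the chlorine on C9 would come into contact with the methyl and ethyl groups if C9 reached C7. The forecaster reasoned that O8 would be the small end of the dipole. It reasoned that the two alkyl groups would make C2 the most nucleophilic site of the alkene. It thought that C9 would be the electrophilic end of the dipole, and that the chlorine would reinforce this. The forecaster expected that the substituted carbon at oxygen path would have the lower barrier. The forecaster guessed a figure for the gap between the two barriers.

Now the energies. Unless something else is named, an energy here is an electronic energy at ωB97M-V/def2-TZVP on geometries from B3LYP-D3(BJ)/def2-SVP in the gas phase, and a barrier is counted from the separated molecules. The blind forecast that the substituted carbon at oxygen path would have the lower barrier holds: the barrier in electronic energy above the separated molecules at ωB97M-V/def2-TZVP//B3LYP-D3(BJ)/def2-SVP in the gas phase on the substituted carbon at oxygen path, 8.6 kcal/mol, is lower than that on the substituted carbon at carbon path, 11.8 kcal/mol. As for the size of the gap, the blind forecast of 3.0 kcal/mol for the gap by which the substituted carbon at oxygen path would lie below the other, both barriers taken in electronic energy above the separated molecules at ωB97M-V/def2-TZVP//B3LYP-D3(BJ)/def2-SVP in the gas phase, came out 0.2 kcal/mol too small, which counts as a hit.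

I set the two paths side by side. The barrier in electronic energy above the separated molecules at ωB97M-V/def2-TZVP//B3LYP-D3(BJ)/def2-SVP in the gas phase of the substituted carbon at oxygen path lies 3.2 kcal/mol below that of the substituted carbon at carbon path. The substituted carbon at oxygen path is favoured over the substituted carbon at carbon path, of the paths computed.

Now I go to the two transition states. By bond order is meant the Wiberg bond order in the IAO basis, by charge the IAO charge, at B3LYP-D3(BJ)/def2-SVP. Where do they stand along the path? The transition state is early in both paths. How do the two compare in bond change? The two paths are about the same in the mean share of their change in bond order that the two forming bonds have made and the charge on C9, all at the transition state. I leave that there and ask what differs. I turn to the synchronicity. The synchronicity at the transition state of the substituted carbon at oxygen path, 0.82, is smaller than that at the transition state of the substituted carbon at carbon path, 0.93.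

Next I read the charges, atom by atom. O8 belongs to the dipole, and I take it up now. The charge on O8 at the transition state of the substituted carbon at carbon path, -0.30 e, is more positive than that at the transition state of the substituted carbon at oxygen path, -0.33 e. The two carbons of the alkene come next, and I take them path by path. Here I see a charge of -0.32 e on C2 at the transition state of the substituted carbon at oxygen path next to a charge of 0.07 e on C7. Then I see a charge of -0.27 e on C2 at the transition state of the substituted carbon at carbon path next to a charge of 0.02 e on C7.

The transition states are behind me, and the two drawn products remain. The reaction energy in electronic energy between the separate, relaxed molecules of the two sides at ωB97M-V/def2-TZVP//B3LYP-D3(BJ)/def2-SVP in the gas phase on the substituted carbon at oxygen path, -64.4 kcal/mol, is lower than that on the substituted carbon at carbon path, -60.2 kcal/mol.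

I take one more look at the two barriers, now from the method behind the geometries. The barrier in electronic energy above the separated molecules at B3LYP-D3(BJ)/def2-SVP in the gas phase on the substituted carbon at oxygen path, 3.5 kcal/mol, is lower than that on the substituted carbon at carbon path, 6.2 kcal/mol.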